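What sits on the reacting atoms in `N#C/[CH:6]=[CH:7]/[CH:3]=[CH2:4].COC(=O)[C:8]#[C:2]C>>COC(=O)[C:8]1=[C:2](C)[CH2:4][CH:3]=[CH:7][C@H:6]1C#N`? C6 carries the cyano group, and C4 is a bare methylene end, with C7 and C3 between them bearing only hydrogen. On the alkyne, C8 carries the ester group and C2 a methyl group.

Which bonds change? C4-C2 and C6-C8 form, and they close a six-membered ring. C3-C7 rises to a double bond. C4-C3 drops to a single bond, C7-C6 drops to a single bond, and C2-C8 drops to a double bond.

The step drawn here, read from left to right, is a Diels-Alder reaction with an alkyne as the dienophile.

Turning an acyl group about its bond to the alkyne carbon can give more than one saddle point, and only one of them is given here, so its barrier is not shown to be the lowest; in a check of twelve reactions of ester and ketone alkynes (b3lyp-d3bj with def2-svp, three starts each, one group turned) two or three were found, the next about as high as the lowest on ten.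

What could the structures alone say about the energies? The forecaster reasoned that the cyano group would leave the diene somewhat electron-poor. The ester group should make the alkyne electron-poor as well, so the two partners would be only modestly matched. The methyl group on C2 should add a small penalty in the transition state. The triple bond would have to bend considerably. Joining the ester-bearing carbon to the cyano-bearing terminus would put the two acceptor groups on adjacent carbons, and that should raise the barrier slightly further. For the overall change, two pi bonds would be traded for two sigma bonds, and the product would keep a tetrasubstituted double bond conjugated with the ester group. The reaction energy should be negative on those terms.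

How high is the climb? Here a convention is needed: what follows is electronic energy at ωB97M-V/def2-TZVP on geometries from B3LYP-D3(BJ)/def2-SVP in the gas phase, with each barrier counted from the separated molecules, wherever nothing else is named. The saddle point stands at a 21.3 kcal/mol barrier above the separated molecules, in electronic energy at ωB97M-V/def2-TZVP//B3LYP-D3(BJ)/def2-SVP in the gas phase. On the height of that climb, the blind forecast of 27.0 kcal/mol for the barrier in electronic energy above the separated molecules at ωB97M-V/def2-TZVP//B3LYP-D3(BJ)/def2-SVP in the gas phase lies 5.7 kcal/mol over the calculated value.

What happens to that figure in other kinds of energy? The next entry is a 22.9 kcal/mol barrier above the separated molecules, in electronic energy with zero-point energy at ωB97M-V/def2-TZVP//B3LYP-D3(BJ)/def2-SVP in the gas phase. Enthalpy brings a 22.0 kcal/mol barrier above the separated molecules, in enthalpy at ωB97M-V/def2-TZVP//B3LYP-D3(BJ)/def2-SVP in the gas phase. Free energy opens with a 37.2 kcal/mol barrier above the separated molecules, in free energy (harmonic, 1 atm) at ωB97M-V/def2-TZVP//B3LYP-D3(BJ)/def2-SVP in the gas phase. The low-mode treatment gives a 37.3 kcal/mol barrier above the separated molecules, in free energy (low modes after Grimme, 1 atm) at ωB97M-V/def2-TZVP//B3LYP-D3(BJ)/def2-SVP in the gas phase.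

What does the reference state do? The standard state of a free energy is the reference concentration at which each dissolved species is taken to stand, so that every free energy belongs to a stated concentration. On the molar standard state, the calculation arrives at a 35.3 kcal/mol barrier above the separated molecules, in free energy (harmonic, 1 M) at ωB97M-V/def2-TZVP//B3LYP-D3(BJ)/def2-SVP in the gas phase. The low-mode version on that state comes to a 35.4 kcal/mol barrier above the separated molecules, in free energy (low modes after Grimme, 1 M) at ωB97M-V/def2-TZVP//B3LYP-D3(BJ)/def2-SVP in the gas phase.

From where is the climb counted? The two partners also form a complex, and that minimum at the reactant end is a starting point of its own. From there the saddle point stands at a 25.0 kcal/mol barrier above the complex of the two partners, in electronic energy at ωB97M-V/def2-TZVP//B3LYP-D3(BJ)/def2-SVP in the gas phase. Enthalpy on this zero brings a 24.4 kcal/mol barrier above the complex of the two partners, in enthalpy at ωB97M-V/def2-TZVP//B3LYP-D3(BJ)/def2-SVP in the gas phase. The molar free energy here comes to a 29.7 kcal/mol barrier above the complex of the two partners, in free energy (harmonic, 1 M) at ωB97M-V/def2-TZVP//B3LYP-D3(BJ)/def2-SVP in the gas phase. Its low-mode version gives a 28.0 kcal/mol barrier above the complex of the two partners, in free energy (low modes after Grimme, 1 M) at ωB97M-V/def2-TZVP//B3LYP-D3(BJ)/def2-SVP in the gas phase.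

How far apart do the two zeros lie at the geometry level? Counted from the complex of the two partners the barrier in electronic energy at B3LYP-D3(BJ)/def2-SVP in the gas phase is 5.6 kcal/mol higher than counted from the separated molecules. The depth of the complex is no sharp number here: in a double-zeta basis close partners borrow each other's basis functions, and that lowers both the complex and the transition state by a few kcal/mol against the separated molecules.

Where does the step lead? The step closes on a reaction energy that comes to -60.9 kcal/mol between the separate, relaxed molecules of the two sides, in electronic energy at ωB97M-V/def2-TZVP//B3LYP-D3(BJ)/def2-SVP in the gas phase. The blind forecast of -42.0 kcal/mol for the reaction energy in electronic energy between the separate, relaxed molecules of the two sides at ωB97M-V/def2-TZVP//B3LYP-D3(BJ)/def2-SVP in the gas phase lies 18.9 kcal/mol over the calculated value. The path itself spans a reaction energy that comes to -57.2 kcal/mol between the minima at the two ends of the path, in electronic energy at ωB97M-V/def2-TZVP//B3LYP-D3(BJ)/def2-SVP in the gas phase. The geometry method returns a reaction energy that comes to -55.2 kcal/mol between the minima at the two ends of the path, in electronic energy at B3LYP-D3(BJ)/def2-SVP in the gas phase.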